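`C1CC1[NH2+:6][BH3-:4].[CH2:3]=[O:8]>>C1CC1[NH:6][BH2:4].[CH3:3][OH:8]`

`C1CC1[NH2+:6][BH3-:4].CC(C)[CH:3]=[O:8]>>C1CC1[NH:6][BH2:4].CC(C)[CH2:3][OH:8]`

One class holds both reactions shown: taken from left to right as drawn, either one is a transfer of two hydrogens from an amine borane to a carbonyl group.

The hydrogen member and the isopropyl member share one amine borane on the left-hand side and one boron-nitrogen compound on the right-hand side. On the left, the amine borane is drawn with a positive formal charge on N6 and a negative one on B4, with H6 on N6 and H4 on B4; its partner is a carbonyl compound with a C3-O8 double bond. On the right, the boron-nitrogen compound is drawn without formal charges and stands beside an alcohol. The right-hand side has two bonds that the left-hand side lacks: H6-O8 and H4-C3. Two bonds of the left-hand side are gone: H6-N6 and B4-H4. C3-O8 drops to a single bond. The one group that is changed sits directly on C3, an atom whose bonds change, on both sides of the reaction. In the hydrogen member it is a hydrogen atom; in the isopropyl member it is an isopropyl group, joined to C3 through its central carbon. On the left, this group stands on the carbonyl carbon; on the right, it stands on the carbinol carbon, beside H4 and O8.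

Lower means further towards the negative; at 1.0 kcal/mol or less apart, two reaction energies are too close to call; either member's reaction energy is a difference between the separate, relaxed molecules of the two sides: right-hand side less left-hand side; only the medium changes; the reaction energies stay electronic and at B3LYP-D3(BJ)/def2-SVP; structures are not part of the comparison: reactants and products are the gas-phase ones in both media.

The hydrogen member has a reaction energy of -26.0 kcal/mol in the gas phase, the isopropyl member one of -20.8 kcal/mol, so that the hydrogen member lies 5.2 kcal/mol lower.

The hydrogen member's reaction energy in a conductor-like polarizable continuum model of toluene amounts to -22.1 kcal/mol, the isopropyl member's to -16.6 kcal/mol; the hydrogen member's reaction energy is the lower of the two, by 5.5 kcal/mol.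

Subtracting the hydrogen member's reaction energy from the isopropyl member's gives the energy of a formal exchange: the isopropyl member's reaction forwards, the hydrogen member's backwards.

The step from the gas phase to the conductor-like model of toluene changes the reaction energy of the hydrogen member by +3.9 kcal/mol and that of the isopropyl member by +4.2 kcal/mol; the difference between the two changes by 0.3 kcal/mol, from +5.2 kcal/mol to +5.5 kcal/mol.

The count for this class covers 271 pairs built from 249 reactions: 0.4 kcal/mol is the median size of a difference's change, 5.8 kcal/mol that of a reaction energy's shift; in eight pairs out of ten the change is 0.7 kcal/mol or less; ranking is possible in the gas phase for 198 pairs: in the conductor-like model of toluene the ranking comes out the same in 190, opposite in none, too close to call in 8; that count includes this pair.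

Given a further pair from this class, no correction is applied: the difference in the gas phase is taken over in the conductor-like model of toluene, and eight times out of ten that misses by 0.7 kcal/mol or less; the ranking is kept in 190 of 198 ranked pairs; one reaction energy alone shifts by 5.8 kcal/mol in the median, at least double the 0.4 kcal/mol of a difference; what is measured is the change of medium, not the error of the continuum model.

This pair's own difference changes by 0.3 kcal/mol between the two settings, within the rule's 0.7 kcal/mol; the hydrogen member stays the lower member, in the gas phase and in the conductor-like model of toluene.

How often such an estimate holds was counted on some computed cases of the class; for further cases it may hold less often.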